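What changes in the step `COC(=O)[C:7]1=[C:1](c2ncco2)[O:8][C:3](=[O:4])[C:5]1=[O:2]>>COC(=O)[C:7]([C:1](c1ncco1)=[O:8])=[C:5]=[O:2].[C-:3]#[O+:4]`, and how high is its barrier?

The two bonds to be broken are O8-C3 and C3-C5. No bond forms in this step between atoms that stood apart, and every other change is a change of bond order along the atoms that remain linked.

The reactant holds two five-membered rings: an oxazole ring and a ring of four carbons and one oxygen. That second ring runs C7, C1, O8, C3, C5 and back to C7. C7 carries the methyl ester group and is double-bonded to C1. C1 carries the oxazole ring and is bonded to O8. C3 bears the carbonyl oxygen O4, and C5 bears the carbonyl oxygen O2.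

Cutting O8-C3 and C3-C5 frees C3 with its oxygen O4, and this pair leaves as carbon monoxide, `[C-:3]#[O+:4]`. C3 has three neighbours in the reactant, O8, C5 and O4, and one in the product, O4. C3-O4 rises to a triple bond.

What stays behind is one open chain, `COC(=O)[C:7](=[C:5]=[O:2])[C:1](=[O:8])c1ncco1`. O8 now has C1 as its one neighbour, and O8-C1 rises to a double bond. C5 now has two neighbours, C7 and O2, and C5-C7 rises to a double bond. C7-C1 drops to a single bond. C7, C5 and O2 make up a ketene unit with C5 as its middle carbon. C1 with O8 is a ketone carbonyl, set between C7 and the oxazole ring. The methyl ester group stays on C7, and the oxazole ring stays on C1.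

Energies are electronic, at B3LYP-D3(BJ)/def2-SVP; the barrier is counted from the minimum at the reactant end of the path; each number in a solvent rests on single points at the gas-phase geometries and is set against the gas phase; 0.5 kcal/mol or less counts as about the same.

In the calculation the step has a barrier of 26.9 kcal/mol in the gas phase.

The conductor-like model raises the barrier by 3.4 kcal/mol in acetonitrile and raises it by 1.9 kcal/mol in toluene.

SMD raises the barrier by 4.3 kcal/mol in acetonitrile and raises it by 2.6 kcal/mol in toluene.

Between the conductor-like model and SMD the barrier differs most for acetonitrile: by 0.9 kcal/mol, SMD's being the higher.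

The charges are IAO charges.

The labelled atoms are the ring atoms C1, O8, C3, C5 and C7 as drawn with the carbonyl oxygens O2 and O4; at them O8-C3 and C3-C5 break, O8-C1 and C5-C7 rise to double bonds, C3-O4 rises to a triple bond, C7-C1 drops to a single bond, and C5-O2 stands double on both sides of the arrow as drawn.

Signs aside, the labelled atoms bear about as much charge at the transition state as at the reactant end of the path.

Take 100 steps computed alike whose labelled atoms bear about as much charge, signs aside, at the transition state: acetonitrile in the conductor-like model lowers the barrier in 47 of them, leaves it about the same in 35 and raises it in 18; this step is among the 18 with the higher barrier; in SMD acetonitrile raises this step's barrier.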